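The step reads `CN(C)C[C@H]1C[C@@H]2CC[C@H]1N(c1ccnc3c[c:2]([I:3])ccc13)C2.[Cu:4]<-1([N:1]2CCCC2=O)<-[n]2ccccc2-c2cccc[n]21>>[Cu:4]<-1([N:1]2C(CCC2)=O)([c:2]2cc3nccc(N4[C@@H]5CC[C@H](C4)C[C@@H]5CN(C)C)c3cc2)(<-[n]2c(cccc2)-c2cccc[n]21)[I:3]`. The walk starts at the dimethylamino group, whose nitrogen bonds to a methylene on a bridged bicyclic amine. The ring nitrogen of that amine bonds to a quinoline, and the other ring of the quinoline carries I3 on C2. The walk ends at Cu4 in the other drawn molecule. In the drawing an arrow marks a bond for which the ligand gives both electrons. At the start Cu4 holds bipyridine and a deprotonated pyrrolidinone. The step is the cleavage of an aryl-halogen bond at a neutral copper complex, an oxidative addition. As drawn, Cu4-C2 and Cu4-I3 form, and C2-I3 breaks. Both energies and geometries stem from OrbMol v2 (a neural network potential). At the start the two drawn molecules lie together as one complex. The aryl halide is not yet bound to Cu4 at the start, and its approach is part of the climb.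

The forecaster was given the drawing, the kind of step, the method and a note on the starting form, and no number. The forecaster took the amidate nitrogen N1 for a strong donor that pushed up the filled orbitals of Cu4, while the bipyridine chelate kept the centre bent enough to reach C2-I3. Even in this best case, it judged the oxidised copper poorly stabilised and the move costly. On the arene, it weighed the ring nitrogen, which lowered the acceptor orbital of C2-I3, against the amino group on the far ring, which pushed electron density back, and it looked for little net activation, with the weak C2-I3 bond as the one help. It reasoned that contact between arene and complex at the start was partly lost at the tight saddle point, and that the gas phase offered nothing to stabilise the charge flowing from Cu4 into the arene and iodide. For the crowded product, it held that the new bonds to Cu4 did not fully repay the broken bond and the lost metal configuration, leaving the step uphill. The forecaster reasoned that an uphill step went with a late saddle point, with Cu4-C2 almost formed and C2-I3 well stretched.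

OrbMol v2 approximates ωB97M-V/def2-TZVPD, and a small network trained at this level on similar steps corrected the electronic energies. All three points were computed with paired spins, as a singlet. Barriers count from the first minimum, in gas-phase electronic energy, save where noted. The calculation gives a barrier of 28.5 kcal/mol in electronic energy. Only one starting arrangement and conformer of the partners was followed. The guess of 25.0 kcal/mol for the barrier in electronic energy came out 3.5 kcal/mol too low. The thermal treatment gives 27.9 kcal/mol as the free energy of activation at 298 K and one atmosphere (low modes after Grimme). The correction enters the electronic energy only, and the thermal terms are the potential's own. The end lies 25.1 kcal/mol above the start in electronic energy. For the end minus the start in electronic energy the forecast came to 10.0 kcal/mol, 15.1 kcal/mol too low. In free energy at 298 K, the end minus the start is 23.8 kcal/mol. C2-I3 is 2.09 Å in the first minimum, 2.44 Å in the transition state and 3.05 Å in the second minimum. On C2-I3 in the transition structure the forecaster offered 2.40 Å, which is 0.04 Å too short. At the saddle point Cu4-C2 is 2.03 Å, in the second minimum 1.90 Å. The guess for Cu4-C2 in the transition state, 2.00 Å, proved 0.03 Å too short. At the transition state Cu4-I3 is 2.52 Å, in the second minimum 2.49 Å. Cu4-N1 is 1.97 Å in the transition state and 1.89 Å in the second minimum. The angle C2-Cu4-I3 moves from 64° in the transition structure to 87° in the second minimum, and the angle N1-Cu4-C2 moves from 93° in the transition state to 83° in the second minimum. Copper holds one nitrogen of the chelating ligand only loosely at the end of this step.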